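`COC(=O)[C:4](C)=[N+:7]=[N-:6].CCC[C:5]#[C:9]C`

What happens to this ring closure when the propyl group on C5 is replaced by a (methoxycarbonyl)methyl group?

Begin with the ring of five atoms in which the bonds change, C4, N7, N6, C9 and C5, as the propyl member draws it: `COC(=O)[C:4](C)=[N+:7]=[N-:6].CCC[C:5]#[C:9]C>>CCC[C:5]1=[C:9](C)[N:6]=[N:7][C@:4]1(C)C(=O)OC`. One molecule, `COC(=O)[C:4](C)=[N+:7]=[N-:6]`, brings C4, N7 and N6. The other, `C[C:9]#[C:5]CCC`, brings C5 and C9 as the two ends of its triple bond. Two bonds form, C4-C5 and N6-C9. In the drawing, C4-N7 drops to a single bond and the triple bond C5-C9 ends up as the double bond of the ring.

Now the other member: `COC(=O)[C:4](C)=[N+:7]=[N-:6].COC(=O)C[C:5]#[C:9]C>>COC(=O)C[C:5]1=[C:9](C)[N:6]=[N:7][C@:4]1(C)C(=O)OC`. The molecule with C4 stays as it is. The propyl chain on C5 has given way to a methylene carrying an ester group. The change therefore sits directly on a reacting atom, one that gains a bond, and C9 at the far end of the triple bond keeps its methyl group.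

That leaves several open questions. How far apart do the two barriers lie, and in which direction? Does C4-C5, the new bond at the changed carbon, come further at the transition state in one member than in the other? Does N6-C9, the new bond away from the change, respond at all? Where does each step end?

Energies are given in electronic energy at ωB97M-V/def2-TZVP//B3LYP-D3(BJ)/def2-SVP in the gas phase and a barrier is counted from the separated molecules, unless something else is named. For the barriers, going from the (methoxycarbonyl)methyl member to the propyl member raises the barrier in electronic energy above the separated molecules at ωB97M-V/def2-TZVP//B3LYP-D3(BJ)/def2-SVP in the gas phase by 2.8 kcal/mol, from 16.2 kcal/mol to 19.0 kcal/mol.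

Now look inside each transition state, starting with C4-C5 and moving on to N6-C9. Bond orders are Wiberg bond orders in the IAO basis, at B3LYP-D3(BJ)/def2-SVP. The two members are about the same in the mean share of their change in bond order that the two forming bonds have made, the share of its change in bond order that C4-C5 has made, the share of its change in bond order that N6-C9 has made and the synchronicity, all at the transition state. As for the place on the path, the transition state is early in both members.

Then the far end of the path, the finished five-membered ring in each member. The reaction energy in electronic energy between the separate, relaxed molecules of the two sides at ωB97M-V/def2-TZVP//B3LYP-D3(BJ)/def2-SVP in the gas phase for the (methoxycarbonyl)methyl member, -52.4 kcal/mol, is lower than that for the propyl member, -50.6 kcal/mol.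

How much does the gap between the barriers hang on the method? Turn to the energies of the geometry calculation itself. The barrier in electronic energy above the separated molecules at B3LYP-D3(BJ)/def2-SVP in the gas phase for the propyl member, 14.6 kcal/mol, is higher than that for the (methoxycarbonyl)methyl member, 11.0 kcal/mol.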